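Start at the cyclopentyl ring of `c12n([c:10]([c:5]([c:6](n2)[Cl:9])-[c:7]2[c:1](cc(F)c[c:4]2[F:8])[F:2])[NH:3]C2CCCC2)ncn1`, molecule A. Its amine nitrogen leads to C10 of a pyrimidine ring fused to a triazole, and the next atom along that ring is C5. From C5 the bond C7-C5 reaches a benzene ring with a fluorine opposite C7. Now walk `[c:14]1([c:12](-[c:15]2[c:17](c3nccnc3n[c:16]2[O:18]C)N[C@H](C)C(C)C)[c:11]([F:13])cc(F)c1)F`, molecule B, from its branched alkyl end. Its amine nitrogen leads to C17 of a pyridine ring fused to a pyrazine, and the next atom along is C15. From C15 the bond C15-C12 reaches a benzene ring with a fluorine opposite C12. Both moving parts therefore join a fluorinated benzene ring to a fused aromatic pair, with an amine on one flank. They differ in the fused pair itself and in the group on the other flank.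

Which of these bonds is the dearer to turn? The source of geometries and energies is a neural network potential named OrbMol v2. Take molecule A first. Of the four atoms beside the axis of molecule A, C6 bears a chlorine, C10 bears a nitrogen substituent, C1 bears a fluorine and C4 bears a fluorine. The step, each time, is a biaryl-type turn through the plane. At the top C1 of molecule A faces C10 and C4 faces C6. At the top the angle between the two ring planes of molecule A comes to 6°; it is about 80° at the outset and about 80° at the finish. On the edge where C1 of molecule A faces C10, the closest contact at the top is F2···H3 at 2.19 Å. Where C4 of molecule A passes C6, the nearest approach is F8···Cl9 at 2.63 Å. At the outset C7-C5 of molecule A is 1.48 Å, at the top 1.49 Å, at the finish 1.48 Å. Barriers start from the first minimum, in gas-phase electronic energy. The full turn costs a climb of 36.7 kcal/mol to the saddle point for molecule A. A single starting conformer stands behind each barrier. End minus start of molecule A is 0.2 kcal/mol, too little to call one the lower.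

Now go through the same steps with the other drawing. Of the four atoms beside the axis of molecule B, C16 bears a methoxy group, C17 bears a nitrogen substituent, C14 bears a fluorine and C11 bears a fluorine. Going through the plane brings C16 of molecule B past C11 and C17 past C14. At the top the angle between the two ring planes of molecule B comes to 5°; it is about 70° at the outset and about 70° at the finish. On the edge where C16 of molecule B faces C11, the closest contact at the top is O18···F13 at 2.41 Å. The potential was fitted to ωB97M-V in def2-TZVPD. On that scale the path crosses a saddle point 29.3 kcal/mol above the start for molecule B. End minus start of molecule B is 0.0 kcal/mol, too little to call one the lower. One saddle point was computed in each molecule, and others may exist. Set the two results side by side, and your question has its answer. Molecule A has the higher barrier, 7.4 kcal/mol above that of molecule B. Keep both drawings in view as you read that figure. These are different molecules, so a gap in barrier need not come from the axis alone.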